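The 3,3-dimethylbutyl member: `CC(C)(C)[CH2:3][CH2:1][O:4][C:5](C(F)(F)F)=[O:8]>>CC(C)(C)[CH:3]=[CH2:1].FC(F)(F)[C:5](=[O:4])[OH:8]`. The cyclobutyl member: `FC(F)(F)[C:5](=[O:8])[O:4][CH:1]1CC[CH2:3]1>>FC(F)(F)[C:5]([OH:8])=[O:4].C1C[CH:3]=[CH:1]1`.

Taken from left to right as drawn, the one reaction is an ester pyrolysis (syn elimination of an acid from a carboxylic or carbonic ester) and so is the other.

One group is changed between the two esters: the group on O4, an open chain in the 3,3-dimethylbutyl member, a ring in the cyclobutyl member. On the left-hand side of each reaction stands one molecule, the trifluoroacetate ester of that group. On the right-hand side stand two: trifluoroacetic acid, and an alkene that carries the carbons of the group, an open-chain alkene in the 3,3-dimethylbutyl member and cyclobutene in the cyclobutyl member. The bond changes read the same in both. H3-O8 is new on the right; H3-C3 and C1-O4 are gone. C3-C1 rises to a double bond, O4-C5 rises to a double bond, and C5-O8 drops to a single bond. The changed group contains C1 and C3 themselves: it sits on atoms whose bonds change, on both sides of the reaction. In the 3,3-dimethylbutyl member, C1 is a methylene end and a tert-butyl group stands on C3, in the ester and in the alkene. In the cyclobutyl member, C1 and C3 are neighbours in a four-membered ring, closed by two methylene carbons, in the ester and in the alkene.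

Neither the kind of energy nor the level changes: each number is an electronic reaction energy at B3LYP-D3(BJ)/def2-SVP; for both members the reaction energy is taken between the separate, relaxed molecules of the two sides, right-hand side less left-hand side; the structures of reactants and products were optimised once, in the gas phase, and both media use them; reaction energies are ranked with their signs, the more negative being the lower, and not ranked at 1.0 kcal/mol or less apart.

The 3,3-dimethylbutyl member's reaction energy in the gas phase amounts to 22.2 kcal/mol, the cyclobutyl member's to 27.9 kcal/mol; the two differ by 5.7 kcal/mol, with the 3,3-dimethylbutyl member the lower.

In a conductor-like polarizable continuum model of acetonitrile, 19.1 kcal/mol is computed as the reaction energy of the 3,3-dimethylbutyl member, 25.1 kcal/mol as that of the cyclobutyl member, so that the 3,3-dimethylbutyl member lies 6.0 kcal/mol lower.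

The cyclobutyl member's reaction energy less the 3,3-dimethylbutyl member's equals the energy of an exchange on paper, in which the cyclobutyl member's reaction runs forwards and the 3,3-dimethylbutyl member's backwards.

The step from the gas phase to the conductor-like model of acetonitrile changes the reaction energy of the 3,3-dimethylbutyl member by -3.1 kcal/mol and that of the cyclobutyl member by -2.8 kcal/mol: the difference goes from +5.7 kcal/mol to +6.0 kcal/mol, a change of 0.3 kcal/mol.

For 156 pairs from 168 reactions of the class, the median shift of a reaction energy is 2.9 kcal/mol in size, the median change of a difference 0.3 kcal/mol; eight in ten differences change by 0.6 kcal/mol or less; a lower member is named in the gas phase in 87 pairs; in the conductor-like model of acetonitrile that member stays lower in 75, gives way in none, and the call is too close in 12; this pair was itself counted.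

For a pair of the class that was not counted, estimate the difference in the conductor-like model of acetonitrile by the one in the gas phase; eight times out of ten the two lie within 0.6 kcal/mol; the lower member stays the lower in 75 of 87 pairs that can be ranked; the 0.3 kcal/mol of a difference compares with 2.9 kcal/mol for a reaction energy on its own: at least double; what is measured is the change of medium, not the error of the continuum model.

This pair's own difference changes by 0.3 kcal/mol between the two settings, within the rule's 0.6 kcal/mol; the 3,3-dimethylbutyl member stays the lower member, in the gas phase and in the conductor-like model of acetonitrile.

How often such an estimate holds was counted on some computed cases of the class; for further cases it may hold less often.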